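The starting structure, `C[C@@H:9]1[CH:1]=[C:3](c2cccc([N+](=O)[O-])c2)[CH2:8][C:7]1=[O:5]`, is a five-membered ring ketone, and its reacting atoms can be read off the drawing. The carbonyl carbon C7 carries O5 and is flanked by two ring carbons: C8, a methylene, and C9, which bears a methyl group and one hydrogen. C9 is also joined to C1, a ring carbon with one hydrogen. C1 is doubly bonded to C3, which carries the nitrophenyl group and is bonded to C8.

Both paths break the same two bonds, C9-C7 and C8-C7, and carbon monoxide leaves with C7 and O5. C9-C1 rises to a double bond, C3-C8 rises to a double bond, and C1-C3 drops to a single bond. C7-O5 rises to the triple bond of carbon monoxide. The fork lies in the arrangement across C9-C1 in the diene: the E-alkene path ends in `[CH2:8]=[C:3](/[CH:1]=[CH:9]/C)c1cccc([N+](=O)[O-])c1` and the Z-alkene path in `[CH2:8]=[C:3](/[CH:1]=[CH:9]\C)c1cccc([N+](=O)[O-])c1`. The form drawn for the E-alkene path, `C[C@H:9]1[CH:1]=[C:3](c2cccc([N+](=O)[O-])c2)[CH2:8][C:7]1=[O:5]`, has the opposite configuration at C9, but it is just the mirror image of the starting structure, and either enantiomer can take either path.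

The forecaster pictured C9 turning as C7 departs. The methyl group should swing outward on the E-alkene path and inward on the Z-alkene path. The forecaster reasoned that the inward methyl group would pass close to the hydrogen on C1 and the departing carbon monoxide, but was mistaken about that hydrogen: an inward methyl group turns away from it, towards C8. The forecaster argued that a simple alkyl group should prefer outward rotation on electronic grounds. The forecaster thought that the nitrophenyl group on C3 would not discriminate between the paths. The forecaster expected that the E-alkene path would have the lower barrier. The forecaster judged that the gap would be the size of a methyl group's preference for outward rotation in a five-membered ring opening.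

Barriers are counted from the reactant at its lowest located minimum; unless something else is named they are given in electronic energy, in the gas phase, at ωB97M-V/def2-TZVP//B3LYP-D3(BJ)/def2-SVP. On the order of the two paths, the blind forecast that the E-alkene path would have the lower barrier holds: the barrier in electronic energy above the reactant at its lowest located minimum at ωB97M-V/def2-TZVP//B3LYP-D3(BJ)/def2-SVP in the gas phase on the E-alkene path, 54.6 kcal/mol, is lower than that on the Z-alkene path, 60.0 kcal/mol. The size of the gap comes next: the blind forecast of 4.0 kcal/mol for the gap by which the E-alkene path would lie below the other, both barriers taken in electronic energy above the reactant at its lowest located minimum at ωB97M-V/def2-TZVP//B3LYP-D3(BJ)/def2-SVP in the gas phase, came out 1.4 kcal/mol too small, which counts as a hit.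

Each path can now be followed to its saddle point. Here bond orders are Wiberg bond orders in the IAO basis, at B3LYP-D3(BJ)/def2-SVP, and the transition state is central in both paths. On the Z-alkene path the optimised structure has lengths of 2.13 Å for C9-C7 and 2.16 Å for C8-C7 at the Z-alkene transition state. Measured in bond order, C9-C7 has made 60% of its change in bond order, and C8-C7 has made 60% of its change in bond order. C8-C7 and C9-C7 are about equally far along at the Z-alkene transition state.

The E-alkene saddle point is the next to look at. There, C8-C7 at the E-alkene transition state, 2.05 Å, is shorter than C9-C7, 2.19 Å. In bond order, C9-C7 has made 62% of its change in bond order at the E-alkene transition state, and C8-C7 has made 54% of its change in bond order.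

With both geometries in view, the two barriers can be set against each other. The E-alkene path is favoured over the Z-alkene path, of the paths computed, and the barrier in electronic energy above the reactant at its lowest located minimum at ωB97M-V/def2-TZVP//B3LYP-D3(BJ)/def2-SVP in the gas phase of the Z-alkene path lies 5.4 kcal/mol above that of the E-alkene path. The end points of the paths come next. The reaction energy in electronic energy between the separate, relaxed molecules of the two sides at ωB97M-V/def2-TZVP//B3LYP-D3(BJ)/def2-SVP in the gas phase on the E-alkene path, 24.5 kcal/mol, is lower than that on the Z-alkene path, 26.8 kcal/mol. A second set of barriers can stand beside the first: the barrier in electronic energy above the reactant at its lowest located minimum at B3LYP-D3(BJ)/def2-SVP in the gas phase on the Z-alkene path, 57.7 kcal/mol, is higher than that on the E-alkene path, 52.6 kcal/mol.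

What remains is the comparison of the saddle points bond by bond. Taking C9-C7, C9-C7 at the Z-alkene transition state, 2.13 Å, is shorter than that bond at the E-alkene transition state, 2.19 Å, and the share of its change in bond order that C9-C7 has made at the E-alkene transition state, 62%, and that at the Z-alkene transition state, 60%, are about the same. For C8-C7, the share of its change in bond order that C8-C7 has made at the Z-alkene transition state, 60%, is larger than that at the E-alkene transition state, 54%.

And the bond lengths at the transition state?

In this pair the lower barrier in electronic energy above the reactant at its lowest located minimum at ωB97M-V/def2-TZVP//B3LYP-D3(BJ)/def2-SVP in the gas phase goes with the shorter C8-C7 distance at the transition state.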